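`CCC[C:5]#[N+:4][S-:1].C[C:6](C)=[N:7]CC#N`

What does swapping the propyl group on C5 for a (methoxycarbonyl)methyl group do to this ring closure?

Start with what both reactions share. Each uses the same partner, `C[C:6](C)=[N:7]CC#N`, with its double bond N7-C6. Each joins it to a molecule that ends in C5, N4 and S1, with a triple bond C5-N4, a formal plus charge on N4 and a formal minus charge on S1. Here is the propyl case as drawn: `CCC[C:5]#[N+:4][S-:1].C[C:6](C)=[N:7]CC#N>>CCC[C:5]1=[N:4][S:1][C:6](C)(C)[N:7]1CC#N`. The bond C5-N7 forms, S1-C6 forms, and N7-C6 drops to a single bond. The product, `CCC[C:5]1=[N:4][S:1][C:6](C)(C)[N:7]1CC#N`, holds a five-membered ring, and C5-N4 is drawn there as a double bond.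

Now the one change. The propyl member starts from `CCC[C:5]#[N+:4][S-:1]`, the (methoxycarbonyl)methyl member from `COC(=O)C[C:5]#[N+:4][S-:1]`. The group that differs stands on C5, an atom that gains a bond in this step. Both groups reach C5 through a methylene end, and past that methylene one carries on as a plain carbon chain while the other carries an ester group.

Three things are open. How high is the barrier for each member? How long are the two new bonds at each transition state? Where does each reaction end?

Before any energy, one convention: unless something else is named, an energy here is an electronic energy at ωB97M-V/def2-TZVP on geometries from B3LYP-D3(BJ)/def2-SVP in the gas phase and a barrier is counted from the separated molecules. Then the barrier itself: from the propyl member to the (methoxycarbonyl)methyl member the barrier in electronic energy above the separated molecules at ωB97M-V/def2-TZVP//B3LYP-D3(BJ)/def2-SVP in the gas phase goes down by 1.6 kcal/mol, from 4.0 kcal/mol to 2.4 kcal/mol.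

For the transition states, a second convention: by bond order is meant the Wiberg bond order in the IAO basis, by charge the IAO charge, at B3LYP-D3(BJ)/def2-SVP. On their place along the path, the transition state is early in both members. Take the bond at the changed atom: how long is C5-N7 in each? The propyl member has lengths of 2.03 Å for C5-N7 and 2.73 Å for S1-C6 at the transition state of the propyl member. The (methoxycarbonyl)methyl member has lengths of 2.03 Å for C5-N7 and 2.82 Å for S1-C6 at the transition state of the (methoxycarbonyl)methyl member. Setting the two side by side, the two members are about the same in the C5-N7 distance, the charge on C5, the charge on N7 and the charge on C6, all at the transition state.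

Now move along the chain. S1 sits two bonds from C5, and it is the atom that meets C6. Comparing that contact directly, S1-C6 at the transition state of the (methoxycarbonyl)methyl member, 2.82 Å, is longer than that bond at the transition state of the propyl member, 2.73 Å. What charge does S1 carry at this point? In the calculation, the charge on S1 at the transition state of the propyl member, -0.12 e, is more negative than that at the transition state of the (methoxycarbonyl)methyl member, -0.09 e.

For the end of the step, the reaction energy in electronic energy between the separate, relaxed molecules of the two sides at ωB97M-V/def2-TZVP//B3LYP-D3(BJ)/def2-SVP in the gas phase for the propyl member, -44.5 kcal/mol, is higher than that for the (methoxycarbonyl)methyl member, -49.2 kcal/mol. Another look at the barrier, by the method used for the geometries: the barrier in electronic energy above the separated molecules at B3LYP-D3(BJ)/def2-SVP in the gas phase for the propyl member, -1.8 kcal/mol, is higher than that for the (methoxycarbonyl)methyl member, -4.2 kcal/mol.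

Does the S1-C6 distance at the transition state go along with the barrier here?

In this pair the lower barrier in electronic energy above the separated molecules at ωB97M-V/def2-TZVP//B3LYP-D3(BJ)/def2-SVP in the gas phase goes with the longer S1-C6 distance at the transition state.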